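The bonds to be made in `C[C:8]#[CH:3].COC(OC)[S:2][OH:7]>>COC(OC)[S@@:2]([C:8](C)=[CH2:3])=[O:7]` are C8-S2 and C3-H7, and the bond to be broken is O7-H7. H7 leaves O7 and ends on C3, while S2 takes up C8; C3 and C8 are triple-bonded on the left and double-bonded on the right, and S2-O7 goes from a single to a double bond. As drawn, from left to right, this step is a syn addition of a sulfenic acid to an alkyne over five centres, giving the vinyl sulfoxide.

Before any barrier for this step can be trusted, two things have to be known. What kind of energy is being counted, and from which starting point? And how far does the number move when either choice changes?

What follows is electronic energy at ωB97M-V/def2-TZVP on geometries from B3LYP-D3(BJ)/def2-SVP in the gas phase, with each barrier counted from the separated molecules, wherever nothing else is named. The calculation assigns this step a barrier that comes to 15.6 kcal/mol above the separated molecules, in electronic energy at ωB97M-V/def2-TZVP//B3LYP-D3(BJ)/def2-SVP in the gas phase. What remains of that number once the zero-point term is included? The step then carries a barrier that comes to 14.1 kcal/mol above the separated molecules, in electronic energy with zero-point energy at ωB97M-V/def2-TZVP//B3LYP-D3(BJ)/def2-SVP in the gas phase. And once the thermal terms of the enthalpy are included? Here the step has a barrier that comes to 13.4 kcal/mol above the separated molecules, in enthalpy at ωB97M-V/def2-TZVP//B3LYP-D3(BJ)/def2-SVP in the gas phase.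

The activation quantity that enters the rate constant of a step is the gap between the saddle point and the starting state at a given temperature and pressure, with heat and disorder both reckoned in. For this step the calculation arrives at a barrier that comes to 25.5 kcal/mol above the separated molecules, in free energy (harmonic, 1 atm) at ωB97M-V/def2-TZVP//B3LYP-D3(BJ)/def2-SVP in the gas phase. Two choices remain inside that quantity: how the low modes are treated and which standard state applies. A different treatment of the low modes brings a barrier that comes to 26.0 kcal/mol above the separated molecules, in free energy (low modes after Grimme, 1 atm) at ωB97M-V/def2-TZVP//B3LYP-D3(BJ)/def2-SVP in the gas phase. A change of standard state brings a barrier that comes to 23.6 kcal/mol above the separated molecules, in free energy (harmonic, 1 M) at ωB97M-V/def2-TZVP//B3LYP-D3(BJ)/def2-SVP in the gas phase. With both changes made, the step has a barrier that comes to 24.1 kcal/mol above the separated molecules, in free energy (low modes after Grimme, 1 M) at ωB97M-V/def2-TZVP//B3LYP-D3(BJ)/def2-SVP in the gas phase.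

All of these numbers start from molecules that have yet to meet. Two partners can meet and settle before they react, and a sceptic has to ask how the count changes from there. The calculation returns a barrier that comes to 23.0 kcal/mol above the complex of the two partners, in electronic energy at ωB97M-V/def2-TZVP//B3LYP-D3(BJ)/def2-SVP in the gas phase. The counterpart among the free energies is a barrier that comes to 22.5 kcal/mol above the complex of the two partners, in free energy (harmonic, 1 atm) at ωB97M-V/def2-TZVP//B3LYP-D3(BJ)/def2-SVP in the gas phase. How far apart do the two zeros lie? Counted from the complex of the two partners the barrier in electronic energy at B3LYP-D3(BJ)/def2-SVP in the gas phase is 10.3 kcal/mol higher than counted from the separated molecules. The depth of the complex is no sharp number here: in a double-zeta basis close partners borrow each other's basis functions, and that lowers both the complex and the transition state by a few kcal/mol against the separated molecules.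

Where does the step lead? The path shows a -15.8 kcal/mol reaction energy between the minima at the two ends of the path, in electronic energy at B3LYP-D3(BJ)/def2-SVP in the gas phase. The path also shows a -20.5 kcal/mol reaction energy between the minima at the two ends of the path, in electronic energy at ωB97M-V/def2-TZVP//B3LYP-D3(BJ)/def2-SVP in the gas phase.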